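Start with what hangs on the ring of `COc1ccc([C:8]2=[CH:3][CH2:9][O:4][C:5](=O)[C@H:1]2C)cc1`. It is a six-membered ring with one oxygen, O4, inside it. The carbonyl carbon C5 sits between O4 and C1, and C1 carries a methyl group. The methoxyphenyl group sits on C8, next door to C1, and C8 is doubly bonded to C3. C9 is a plain methylene between C3 and O4.

The full step as drawn is `COc1ccc([C:8]2=[CH:3][CH2:9][O:4][C:5](=O)[C@H:1]2C)cc1>>COc1ccc(/[C:8]([CH:3]=[CH2:9])=[CH:1]\C)cc1.O=[C:5]=[O:4]`. The step drawn here, read from left to right, is a retro-hetero-Diels-Alder loss of carbon dioxide from a 3,6-dihydro-2-pyranone to a diene.

Reading the drawing, C1-C5 breaks and C9-O4 breaks. O4-C5 rises to a double bond, and carbon dioxide leaves. C8-C3 drops to a single bond, while C1-C8 and C3-C9 each rise to a double bond. The product is a diene carrying the methoxyphenyl group on C8 and the methyl group on C1.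

What would that cost? The forecaster reasoned that the methoxyphenyl group and the methyl group would help the step. It expected them to lend some stabilisation to the carbons whose bonds loosen. The forecaster argued that two single bonds must be largely broken before the strong new bonds of carbon dioxide are complete, so the barrier should still call for strong heating. On the energy balance, the forecaster thought the conjugated aryl diene and the strong bonds of carbon dioxide would more than repay the two lost single bonds and the ester stabilisation of the ring. It concluded that the step should run downhill in electronic energy.

To put figures on this, unless something else is named, an energy here is an electronic energy at ωB97M-V/def2-TZVP on geometries from B3LYP-D3(BJ)/def2-SVP in the gas phase, and a barrier is counted from the reactant at its lowest located minimum. The calculation places the saddle point at a barrier of 42.2 kcal/mol in electronic energy above the reactant at its lowest located minimum at ωB97M-V/def2-TZVP//B3LYP-D3(BJ)/def2-SVP in the gas phase. The blind forecast of 37.0 kcal/mol for the barrier in electronic energy above the reactant at its lowest located minimum at ωB97M-V/def2-TZVP//B3LYP-D3(BJ)/def2-SVP in the gas phase came out 5.2 kcal/mol too low.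

Now for the other kinds of energy at that one saddle point. Next comes a barrier of 39.7 kcal/mol in electronic energy with zero-point energy above the reactant at its lowest located minimum at ωB97M-V/def2-TZVP//B3LYP-D3(BJ)/def2-SVP in the gas phase. One step on stands a barrier of 39.7 kcal/mol in enthalpy above the reactant at its lowest located minimum at ωB97M-V/def2-TZVP//B3LYP-D3(BJ)/def2-SVP in the gas phase. The usual working number for a chemist planning a reaction is a barrier of 40.4 kcal/mol in free energy (harmonic, 1 atm) above the reactant at its lowest located minimum at ωB97M-V/def2-TZVP//B3LYP-D3(BJ)/def2-SVP in the gas phase.

The treatment of low modes after Grimme gives each vibration an entropy between that of a harmonic oscillator and that of a free rotor, closer to the rotor the softer the vibration, while zero-point energy and enthalpy stay harmonic. With that treatment the calculation has a barrier of 40.0 kcal/mol in free energy (low modes after Grimme, 1 atm) above the reactant at its lowest located minimum at ωB97M-V/def2-TZVP//B3LYP-D3(BJ)/def2-SVP in the gas phase. On the other standard state, the harmonic treatment has a barrier of 40.4 kcal/mol in free energy (harmonic, 1 M) above the reactant at its lowest located minimum at ωB97M-V/def2-TZVP//B3LYP-D3(BJ)/def2-SVP in the gas phase. The treatment after Grimme there has a barrier of 40.0 kcal/mol in free energy (low modes after Grimme, 1 M) above the reactant at its lowest located minimum at ωB97M-V/def2-TZVP//B3LYP-D3(BJ)/def2-SVP in the gas phase.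

Where does the step lead? The path ends with a -2.9 kcal/mol reaction energy in electronic energy between the minima at the two ends of the path at B3LYP-D3(BJ)/def2-SVP in the gas phase. The calculation also has a -1.8 kcal/mol reaction energy in electronic energy between the minima at the two ends of the path at ωB97M-V/def2-TZVP//B3LYP-D3(BJ)/def2-SVP in the gas phase. The reaction closes with a 1.3 kcal/mol reaction energy in electronic energy between the separate, relaxed molecules of the two sides at ωB97M-V/def2-TZVP//B3LYP-D3(BJ)/def2-SVP in the gas phase. The blind forecast of -8.0 kcal/mol for the reaction energy in electronic energy between the separate, relaxed molecules of the two sides at ωB97M-V/def2-TZVP//B3LYP-D3(BJ)/def2-SVP in the gas phase came out 9.3 kcal/mol too low.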